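`O=[c:6]1[o:2][c:3](-c2cccc(-c3ccncc3)c2)[n:5][s:8]1`

How high is the barrier of this step, and what does the number depend on?

In the five-membered ring, C3 is bonded to O2 and N5 and carries a phenyl ring with a pyridyl ring at its meta position. C6 lies between O2 and S8 and carries the exocyclic oxygen, and N5 is bonded to S8. As drawn, the reaction is `O=[c:6]1[o:2][c:3](-c2cccc(-c3ccncc3)c2)[n:5][s:8]1>>O=[C:6]=[O:2].c1cc(-c2ccncc2)cc([C:3]#[N+:5][S-:8])c1`. As drawn, from left to right, this step is a loss of carbon dioxide from a 1,3,4-oxathiazol-2-one to a nitrile sulfide. The bonds C3-O2 and S8-C6 break. C6-O2 rises to a double bond, and the drawn product has a triple bond between C3 and N5.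

The forecaster reasoned that two ring bonds must stretch at once in a single transition state. It expected only moderate assistance from the remote aryl group. The forecaster argued that carbon dioxide would pay for part of the cost of opening the ring, but that the nitrile sulfide is a high-energy dipole. It expected the electronic energy to go up from reactant to products.

Now the height of the barrier. Barriers are counted from the reactant at its lowest located minimum; unless something else is named they are given in electronic energy, in the gas phase, at ωB97M-V/def2-TZVP//B3LYP-D3(BJ)/def2-SVP. The calculation gives a 41.9 kcal/mol barrier in electronic energy above the reactant at its lowest located minimum at ωB97M-V/def2-TZVP//B3LYP-D3(BJ)/def2-SVP in the gas phase. The blind forecast of 33.0 kcal/mol for the barrier in electronic energy above the reactant at its lowest located minimum at ωB97M-V/def2-TZVP//B3LYP-D3(BJ)/def2-SVP in the gas phase came out 8.9 kcal/mol too low.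

The kind of energy is the first choice. Its next entry is a 39.8 kcal/mol barrier in electronic energy with zero-point energy above the reactant at its lowest located minimum at ωB97M-V/def2-TZVP//B3LYP-D3(BJ)/def2-SVP in the gas phase. The enthalpy of activation is the enthalpy difference between the saddle point and the reactant, with zero-point and thermal energy included along with the pressure-volume term. The saddle point then stands at a 40.3 kcal/mol barrier in enthalpy above the reactant at its lowest located minimum at ωB97M-V/def2-TZVP//B3LYP-D3(BJ)/def2-SVP in the gas phase. Then comes a 38.5 kcal/mol barrier in free energy (harmonic, 1 atm) above the reactant at its lowest located minimum at ωB97M-V/def2-TZVP//B3LYP-D3(BJ)/def2-SVP in the gas phase. The treatment of the low modes leads to a 38.9 kcal/mol barrier in free energy (low modes after Grimme, 1 atm) above the reactant at its lowest located minimum at ωB97M-V/def2-TZVP//B3LYP-D3(BJ)/def2-SVP in the gas phase. The standard state is the last choice of this kind, with a 38.5 kcal/mol barrier in free energy (harmonic, 1 M) above the reactant at its lowest located minimum at ωB97M-V/def2-TZVP//B3LYP-D3(BJ)/def2-SVP in the gas phase and a 38.9 kcal/mol barrier in free energy (low modes after Grimme, 1 M) above the reactant at its lowest located minimum at ωB97M-V/def2-TZVP//B3LYP-D3(BJ)/def2-SVP in the gas phase.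

The level of theory is the second choice. Side by side, the barrier in electronic energy above the reactant at its lowest located minimum in the gas phase, always with the saddle point and the minima on both sides as optimised at B3LYP-D3(BJ)/def2-SVP, comes to 34.1 kcal/mol at B3LYP-D3(BJ)/def2-SVP, 34.6 kcal/mol at B3LYP-D3(BJ)/6-31G(d), 40.9 kcal/mol at ωB97X-D/def2-SVP and 41.9 kcal/mol at ωB97M-V/def2-TZVP. For the change of functional, set against B3LYP-D3(BJ)/def2-SVP, ωB97X-D/def2-SVP//B3LYP-D3(BJ)/def2-SVP raises the barrier, counted from the reactant at its lowest located minimum, by 6.8 kcal/mol, both in electronic energy in the gas phase. For the change of basis set, set against B3LYP-D3(BJ)/def2-SVP, B3LYP-D3(BJ)/6-31G(d)//B3LYP-D3(BJ)/def2-SVP moves the barrier, counted from the reactant at its lowest located minimum, by 0.5 kcal/mol, which counts as about the same, both in electronic energy in the gas phase.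

The medium is the third choice. For acetonitrile, going from the gas phase to a conductor-like polarizable continuum model of acetonitrile at B3LYP-D3(BJ)/def2-SVP, in electronic energy, lowers the barrier, counted from the reactant at its lowest located minimum, by 1.2 kcal/mol. The second acetonitrile model agrees in form: going from the gas phase to the SMD (solvation model based on density) continuum model of acetonitrile at B3LYP-D3(BJ)/def2-SVP, in electronic energy, lowers the barrier, counted from the reactant at its lowest located minimum, by 1.6 kcal/mol. For toluene, going from the gas phase to a conductor-like polarizable continuum model of toluene at B3LYP-D3(BJ)/def2-SVP, in electronic energy, moves the barrier, counted from the reactant at its lowest located minimum, by 0.6 kcal/mol, which counts as about the same. The second toluene entry is this: going from the gas phase to the SMD (solvation model based on density) continuum model of toluene at B3LYP-D3(BJ)/def2-SVP, in electronic energy, moves the barrier, counted from the reactant at its lowest located minimum, by 0.9 kcal/mol, which counts as about the same.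

Where does the step lead? The path ends with a reaction energy of 17.6 kcal/mol in electronic energy between the minima at the two ends of the path at ωB97M-V/def2-TZVP//B3LYP-D3(BJ)/def2-SVP in the gas phase. The geometry's own level has a reaction energy of 8.5 kcal/mol in electronic energy between the minima at the two ends of the path at B3LYP-D3(BJ)/def2-SVP in the gas phase. The products stand at a reaction energy of 22.3 kcal/mol in electronic energy between the separate, relaxed molecules of the two sides at ωB97M-V/def2-TZVP//B3LYP-D3(BJ)/def2-SVP in the gas phase. The blind forecast of 8.0 kcal/mol for the reaction energy in electronic energy between the separate, relaxed molecules of the two sides at ωB97M-V/def2-TZVP//B3LYP-D3(BJ)/def2-SVP in the gas phase came out 14.3 kcal/mol too low.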